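`Cl[C:7]#[N+:4][O-:1].C/[CH:8]=[N:3]/c1ccc([N+](=O)[O-])cc1`

C7 carries a chlorine atom and is joined by a triple bond to N4. N4 bears a positive formal charge and holds O1, which bears a negative one. In the other molecule, C8 carries a methyl group and one hydrogen and is joined by a double bond to N3, and N3 carries a nitrophenyl ring. The step as drawn is `Cl[C:7]#[N+:4][O-:1].C/[CH:8]=[N:3]/c1ccc([N+](=O)[O-])cc1>>C[C@H:8]1[O:1][N:4]=[C:7](Cl)[N:3]1c1ccc([N+](=O)[O-])cc1`.

The step drawn here, read from left to right, is a 1,3-dipolar cycloaddition of a nitrile oxide to an imine.

Which bonds must form? The product shows C7-N3 as one new bond and O1-C8 as the other. These close a five-membered ring through C8, O1, N4, C7 and N3. The chlorine atom stays on C7, the methyl group stays on C8, and the nitrophenyl ring stays on N3. N3-C8 drops to a single bond, and C7-N4 drops to a double bond.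

What do the reacting atoms look like on the way there? At the saddle point they form a ring of five atoms. This saddle point and the minima on both sides were optimised at B3LYP-D3(BJ)/def2-SVP, and every other level here is a single point on those geometries.

How high is the barrier, and how much does its number depend on the level? The level is B3LYP-D3(BJ)/def2-SVP in the gas phase, the energies are given in electronic energy and a barrier is counted from the separated molecules, unless something else is named.

What does each of the other levels do to the barrier? Starting with a change of basis set alone, in electronic energy in the gas phase, the change from B3LYP-D3(BJ)/def2-SVP to B3LYP-D3(BJ)/def2-TZVP//B3LYP-D3(BJ)/def2-SVP raises the barrier, counted from the separated molecules, by 3.1 kcal/mol. Next comes a change of functional and basis set at once: in electronic energy in the gas phase, the change from B3LYP-D3(BJ)/def2-SVP to ωB97X-D/6-311+G(d,p)//B3LYP-D3(BJ)/def2-SVP raises the barrier, counted from the separated molecules, by 4.1 kcal/mol.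

What, then, are the barriers themselves? In the calculation, the barrier in electronic energy above the separated molecules in the gas phase, always with the saddle point and the minima on both sides as optimised at B3LYP-D3(BJ)/def2-SVP, comes to 2.2 kcal/mol at B3LYP-D3(BJ)/def2-SVP, 5.3 kcal/mol at B3LYP-D3(BJ)/def2-TZVP and 6.3 kcal/mol at ωB97X-D/6-311+G(d,p).

One question remains: what energy separates the two sides of the step? The calculation gives a reaction energy that comes to -47.2 kcal/mol between the separate, relaxed molecules of the two sides, in electronic energy at B3LYP-D3(BJ)/def2-SVP in the gas phase. Next comes a reaction energy that comes to -41.6 kcal/mol between the separate, relaxed molecules of the two sides, in electronic energy at B3LYP-D3(BJ)/def2-TZVP//B3LYP-D3(BJ)/def2-SVP in the gas phase. The third level has a reaction energy that comes to -49.4 kcal/mol between the separate, relaxed molecules of the two sides, in electronic energy at ωB97X-D/6-311+G(d,p)//B3LYP-D3(BJ)/def2-SVP in the gas phase.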